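`CCC[C:5]#[N+:9][S-:6].c1cc([C:2]#[CH:4])co1`

Notes to self: the bonds to sort out run between C5, N9, S6, C2 and C4 in `CCC[C:5]#[N+:9][S-:6].c1cc([C:2]#[CH:4])co1>>CCC[c:5]1[n:9][s:6][c:2](-c2ccoc2)[cH:4]1`. As drawn, from left to right, this step is a 1,3-dipolar cycloaddition of a nitrile sulfide to an alkyne.

Two bonds form: C5-C4 and S6-C2. None breaks outright. C5-N9 and C4-C2 both stay as bonds between the same atoms, each drawn triple on the left and each a ring bond on the right.

Now the molecules, as drawn. The nitrile sulfide is a chain of three atoms: C5, N9, S6. C5 carries an unbranched propyl group and has its triple bond to N9. N9 bears the formal plus charge. S6, at the end of the chain, bears the formal minus charge and has no other substituent.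

The alkyne has two labelled carbons. C4 is the end that carries one hydrogen. C2 carries a furan ring, a five-membered ring of four carbons and one oxygen, joined to C2 through a ring carbon that is not bonded to the oxygen. None of the furan atoms has a label, and the propyl group has none either: both groups are drawn the same on the two sides of the arrow.

The labels fix which ends pair up: the propyl-bearing C5 bonds to the hydrogen-bearing C4, and S6 bonds to the furan-bearing C2.

New in the product is a five-membered ring of C5, N9, S6, C2 and C4, with no formal charge left on N9 or S6. In that ring C5 bears the propyl group, C4 its hydrogen and C2 the furan ring.

Counted from the separated molecules; in this class two molecules meet at the saddle point; all at B3LYP-D3(BJ)/def2-SVP in the gas phase, the geometries and harmonic frequencies too. Vibrations keep half a quantum each even at absolute zero: the zero-point energy; its change on the way to the saddle point goes into the barrier. 6.8 kcal/mol in electronic energy, 7.2 kcal/mol with zero-point energy: a correction of +0.4 kcal/mol. Four in five of 337 counted reactions of the class show a correction from +0.3 kcal/mol to +0.8 kcal/mol, median +0.5 kcal/mol. Among these reactions a correction of +0.5 kcal/mol brought the electronic barrier to the one with zero-point energy, within a margin of 0.3 kcal/mol, in at least four cases in five. For this reaction the sum is 7.3 kcal/mol, the computed barrier 7.2 kcal/mol: a gap of 0.1 kcal/mol, inside the margin.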